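Let us begin with what the forecaster could see: the drawn structures, the bonds that change, the level and the medium. What it could not see is any number from the calculation. So we put the same thing on the board: `COC(=O)C[N+:2](=[CH2:1])[O-:5].C[C:9]1=[C:4](C)C(=O)OC1=O>>COC(=O)C[N:2]1[CH2:1][C@@:9]2(C)C(=O)OC(=O)[C@@:4]2(C)[O:5]1`.

As drawn, from left to right, this step is a 1,3-dipolar cycloaddition of a nitrone to an alkene.

Partner A is `[CH2:1]=[N+:2]([O-:5])CC(=O)OC`, which bears C1, N2 and O5, and partner B is `C[C:9]1=[C:4](C)C(=O)OC1=O`, which bears C4 and C9.

Let us read the drawing. On partner A, C1 is a methylene end, N2 carries the chain with the ester group, and O5 bears the formal negative charge. On partner B, C9 and C4 are joined by the double bond, each carries a methyl group, and both belong to a ring of five atoms with two carbonyl groups. C1-C9 and O5-C4 form, so a new ring of five atoms closes through C1, N2, O5, C4 and C9. C1-N2 drops to a single bond, and so does C9-C4.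

Now the forecaster's reasoning. The forecaster reasoned that the methyl groups on C9 and C4 would push against the incoming dipole and raise the barrier. It reasoned that the anhydride would lower the barrier by withdrawing strongly. The forecaster judged that the balance of those two effects would fix the height, and it guessed a figure from that balance. The forecaster mistook C1 for the nucleophilic end, which in a nitrone is the oxygen, and expected C1 to reach C9 ahead of O5 reaching C4, so that C1-C9 would be the shorter forming bond at the transition state. The forecaster thought that both new bonds would still be well extended there. The forecaster concluded that the transition state would be central.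

Now we turn to the calculation. The path runs in one stage, over a saddle point with a single imaginary frequency of 384i cm-1. That saddle point belongs to the exo path, and its reacting atoms form a ring of five atoms.

We look at the frontier orbitals of the separated partners next. The gap from the HOMO of partner B to the LUMO of partner A at B3LYP-D3(BJ)/def2-SVP, 7.1 eV, is larger than the gap from the HOMO of partner A to the LUMO of partner B at B3LYP-D3(BJ)/def2-SVP, 3.5 eV.

Then we come to the energies. Unless the sentence names something else, read every energy as electronic energy at ωB97M-V/def2-TZVP on geometries from B3LYP-D3(BJ)/def2-SVP in the gas phase and every barrier as measured from the separated molecules.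

What does it cost to bring the two partners into their shapes at the saddle point, and what comes back from their contact? The 19.6 kcal/mol of electronic energy to distort partner A, the 15.2 kcal/mol of electronic energy to distort partner B and the electronic interaction energy of -30.3 kcal/mol between them add up to the barrier of 4.5 kcal/mol in electronic energy above the separated molecules at B3LYP-D3(BJ)/def2-SVP in the gas phase.

How high is the barrier itself? One set of structures, the saddle point and the minima on both sides as optimised at B3LYP-D3(BJ)/def2-SVP, gives a barrier in electronic energy above the separated molecules in the gas phase of 4.5 kcal/mol at B3LYP-D3(BJ)/def2-SVP, 16.7 kcal/mol at B3LYP/6-31G(d), 10.1 kcal/mol at M06-2X/6-311+G(d,p), 3.3 kcal/mol at PBE0-D3(BJ)/def2-SVP and 11.8 kcal/mol at ωB97M-V/def2-TZVP. The blind forecast of 17.0 kcal/mol for the barrier in electronic energy above the separated molecules at ωB97M-V/def2-TZVP//B3LYP-D3(BJ)/def2-SVP in the gas phase lies 5.2 kcal/mol over the calculated value.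

Let us go to the geometry of the saddle point. The optimised structure has a C1-C9 distance of 2.11 Å at the transition state. The forecast of 2.15 Å for C1-C9 is 0.04 Å longer than the calculated value and counts as a hit.

The same structure has an O5-C4 distance of 2.02 Å. The forecast of 2.30 Å for O5-C4 is 0.28 Å longer than the calculated value. The guess that C1-C9 would be the shorter forming bond does not hold: O5-C4 is the shorter.

The path ends with a C1-C9 distance of 1.57 Å at the product end of the path and an O5-C4 distance of 1.44 Å. For the whole step the calculation has a reaction energy that comes to -29.2 kcal/mol between the separate, relaxed molecules of the two sides, in electronic energy at ωB97M-V/def2-TZVP//B3LYP-D3(BJ)/def2-SVP in the gas phase.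

How far have the bonds come at the saddle point? The bond orders are of Wiberg's kind, in the IAO basis and the charges are IAO charges, at B3LYP-D3(BJ)/def2-SVP. We write down a bond order of 0.45 for C1-C9 at the transition state and a bond order of 0.40 for O5-C4. Beside them go a bond order of 1.32 for C1-N2, a bond order of 1.30 for C9-C4 and a bond order of 1.20 for N2-O5. The two forming bonds have made 45% of their change in bond order on average. The structure also shows a synchronicity of 0.94 at the transition state.

On the position of the saddle point along the path: the blind forecast that the transition state would be central holds: the saddle point is central.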